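`C=C/[CH:8]=[N+:7](/C)[O-:9].N#C[C:6]#[C:5]C#N>>C=C[C@@H:8]1[N:7](C)[O:9][C:5](C#N)=[C:6]1C#N`

`C/[CH:8]=[N+:7](/C)[O-:9].N#C[C:6]#[C:5]C#N>>C[C@H:8]1[N:7](C)[O:9][C:5](C#N)=[C:6]1C#N`

The pair shown is made of two reactions of a single class: from left to right as drawn, a 1,3-dipolar cycloaddition of a nitrone to an alkyne each time.

The single change between the two structures is one group: the vinyl member carries a vinyl group where the methyl member carries a methyl group. The left-hand side of each reaction holds two separate molecules. One is the nitrone, in which C8 is doubly bonded to N7, N7 bears a positive formal charge and a methyl group, and O9, singly bonded to N7, bears a negative formal charge. The other is an alkyne, with a triple bond between C5 and C6 and a cyano group on each of these two carbons. The right-hand side of each reaction holds one molecule, with a five-membered ring made up of C8, N7, O9, C5 and C6. Two bonds are new there: C8-C6 and O9-C5. No bond is lost outright. C8-N7 drops to a single bond, C6-C5 drops to a double bond, and the formal charges on N7 and O9 are gone. The changed group sits directly on C8, an atom whose bonds change, on both sides: on the left-hand side at the carbon end of the nitrone, on the right-hand side at a ring atom bonded to N7 and C6.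

The level B3LYP-D3(BJ)/def2-SVP and electronic energy are common to the four reaction energies; a difference of 1.0 kcal/mol or less is too close to call; above that, the lower reaction energy is the more negative or less positive one; a reaction energy is, for both members, the difference between the separate, relaxed molecules of the two sides, left-hand side subtracted from right-hand side; the structures of reactants and products were optimised once, in the gas phase, and both media use them. In the gas phase, -41.0 kcal/mol is computed as the reaction energy of the vinyl member, -47.4 kcal/mol as that of the methyl member, so that the methyl member lies 6.4 kcal/mol lower. In a conductor-like polarizable continuum model of toluene the reaction energy of the vinyl member is -39.9 kcal/mol and that of the methyl member -46.5 kcal/mol; the difference comes to 6.6 kcal/mol, and the lower value belongs to the methyl member. The difference, the methyl member's reaction energy less the vinyl member's, is what a formal exchange would cost or give: the methyl member's reaction forwards together with the vinyl member's backwards. From the gas phase to the conductor-like model of toluene, +1.1 kcal/mol is the shift of the vinyl member's reaction energy and +0.9 kcal/mol that of the methyl member's; the difference reads -6.4 kcal/mol in the gas phase and -6.6 kcal/mol in the conductor-like model of toluene and so changes by 0.2 kcal/mol. Within the class (301 counted pairs from 307 reactions), the median sizes are 2.9 kcal/mol for the shift of a reaction energy and 0.2 kcal/mol for the change of a difference; in eight pairs out of ten the change stays at 0.5 kcal/mol or less; a lower member is named in the gas phase in 193 pairs; in the conductor-like model of toluene that member stays lower in 183, gives way in none, and the call is too close in 10; this pair is part of that count. If a further pair from the class is to be judged, take the difference in the conductor-like model of toluene to be its value in the gas phase: within 0.5 kcal/mol of that value eight times out of ten; of the 193 ranked pairs the ranking survives in 183; the 0.2 kcal/mol of a difference compares with 2.9 kcal/mol for a reaction energy on its own: at least double; the accuracy of the continuum model is not what these counts test. This pair's own difference changes by 0.2 kcal/mol between the two settings, within the rule's 0.5 kcal/mol; the methyl member stays the lower member, in the gas phase and in the conductor-like model of toluene.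

How often such an estimate holds was counted on some computed cases of the class; for further cases it may hold less often.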